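`O=[c:2]1[o:4][c:1](-c2ccc(Cl)cc2)[n:8][s:9]1>>O=[C:2]=[O:4].Clc1ccc([C:1]#[N+:8][S-:9])cc1`

`CCC[c:1]1[n:8][s:9][c:2](=O)[o:4]1>>CCC[C:1]#[N+:8][S-:9].O=[C:2]=[O:4]`

The two reactions drawn here belong to one class: read from left to right, each is a loss of carbon dioxide from a 1,3,4-oxathiazol-2-one to a nitrile sulfide.

The single change between the two structures is the group on C1: a 4-chlorophenyl group in the 4-chlorophenyl member, a propyl group in the propyl member. Each reactant is a five-membered ring built from two carbon atoms, one oxygen, one nitrogen and one sulfur. Read around the ring, the labelled atoms run C1, N8, S9, C2, O4 and back to C1, and C2 also carries a carbonyl oxygen outside the ring. The same two bonds break in both reactions, C1-O4 and S9-C2, and no new bond joins atoms that were apart. The ring opens at these two places and separates into two products. C2-O4 rises to a double bond, and C2 leaves with O4 and the carbonyl oxygen as carbon dioxide, the same product in both members. C1-N8 becomes the triple bond of the nitrile sulfide, in which N8 bears a formal positive charge and S9 a formal negative charge. The changed group stays on C1 in that product. It stands directly on a reacting atom, the atom that gives up its ring bond to O4, and its own bond to C1 stays intact in both reactions.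

The zero of both barriers is the reactant at its lowest located minimum; the level B3LYP-D3(BJ)/def2-SVP and the gas phase apply to every barrier here; both kinds of energy rest on the geometries computed at B3LYP-D3(BJ)/def2-SVP, and the harmonic frequencies are computed there too; two barriers that lie 1.0 kcal/mol or less apart count as too close to call; a free energy here means 298.15 K and an ideal gas at 1 atm for every molecule. The 4-chlorophenyl member's barrier stands at 34.2 kcal/mol and the propyl member's at 32.3 kcal/mol in electronic energy, a gap of 1.9 kcal/mol with the propyl member as the lower. In free energy one finds a barrier of 30.9 kcal/mol for the 4-chlorophenyl member and of 29.3 kcal/mol for the propyl member; the propyl member's is the lower by 1.6 kcal/mol. The 4-chlorophenyl member's barrier moves by -3.3 kcal/mol from electronic energy to free energy, the propyl member's by -3.0 kcal/mol; with its sign, as the propyl member's barrier less the 4-chlorophenyl member's, the gap reads -1.9 kcal/mol and then -1.6 kcal/mol: a move of 0.3 kcal/mol. With 189 pairs of 157 reactions of this class counted, a barrier's move has a median size of 3.3 kcal/mol, a gap's move one of 0.2 kcal/mol, and eight of ten gaps move by no more than 0.5 kcal/mol; counted over the 73 pairs whose gap is called in electronic energy: the same order in free energy in 64, the other order in none, too close to call in 9; this pair is among those counted. Turning to a further pair of the class, the gap in electronic energy carries over to free energy as it is, within 0.5 kcal/mol in eight cases of ten; a barrier by itself moves by 3.3 kcal/mol in the median, at least twice as far as a gap (0.2 kcal/mol); these numbers leave aside how near the harmonic treatment comes to the truth. Here the gap moves by 0.3 kcal/mol, which is within the allowance of 0.5 kcal/mol; the order of the two holds, with the propyl member the lower in electronic energy as in free energy.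

How often such an estimate holds was counted on some computed cases of the class; for further cases it may hold less often.

B3LYP-D3(BJ)/def2-SVP puts the electronic barriers too low: on the same geometries ωB97M-V/def2-TZVP gives 42.0 kcal/mol for the 4-chlorophenyl member and 38.7 kcal/mol for the propyl member.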